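`C[C:7](C)([S@@+:9](c1ccoc1)[CH2-:8])[CH3:5]`

The bonds at issue are H5-C8, H5-C5 and C7-S9, in the reaction `C[C:7](C)([S@@+:9](c1ccoc1)[CH2-:8])[CH3:5]>>c1cc([S:9][CH3:8])co1.C[C:7](C)=[CH2:5]`. The step drawn here, read from left to right, is an alpha',beta elimination of a free sulfonium ylide over five centres, the ylide carbon taking the beta hydrogen, giving an alkene and a sulfide. On the left stands a single molecule, a sulfonium ylide. Its sulfur, S9, bears the positive formal charge and three carbon substituents. The first of these is C8, a methylene carbon with the negative formal charge. The second is C7, which belongs to a tert-butyl group and carries C5 and two further methyl groups. The third is a beta carbon of a furan, a five-membered ring with one oxygen. C5 is a methyl carbon, and H5 is one of its three hydrogens. On the right stand two neutral molecules. One is a methyl furyl sulfide, in which S9 links the furan ring to C8, a methyl carbon that now holds the former H5. The other is isobutene, in which C5 is a methylene end and C7 carries the two methyl groups. H5-C8 is the new bond on the product side, as H5 passes from C5 to C8. H5-C5 and C7-S9 are gone there, and C5-C7 rises to a double bond. By reaction energy is meant the difference between the separate, relaxed molecules of the two sides; one set of geometries, optimised at B3LYP-D3(BJ)/def2-SVP, serves both levels; the energies are electronic, in the gas phase. From B3LYP-D3(BJ)/def2-SVP to ωB97M-V/def2-TZVP this step's reaction energy goes from -33.3 kcal/mol to -30.2 kcal/mol; that is a shift of +3.1 kcal/mol. For this class (62 counted steps), the shift has its median at +2.9 kcal/mol; +0.6 kcal/mol to +4.4 kcal/mol holds eight of ten; this step, one of those counted, lies inside that span. With a further step of this class in hand, the estimate of the reaction energy at ωB97M-V/def2-TZVP is the value at B3LYP-D3(BJ)/def2-SVP plus 2.9 kcal/mol, give or take 2.3 kcal/mol, as far as that span reaches from the median; the margin is on the shift between the two levels alone, not on how accurate either level is; the margin, 2.3 kcal/mol, is more than half of the median's 2.9 kcal/mol: the rule tells which way the reaction energy shifts rather than by how much. For this step the rule yields -33.3 kcal/mol plus 2.9 kcal/mol, that is -30.4 kcal/mol; at ωB97M-V/def2-TZVP the calculation gives -30.2 kcal/mol, 0.2 kcal/mol away, inside the margin; the rule aside, 3.1 kcal/mol separates the value at B3LYP-D3(BJ)/def2-SVP from the value at ωB97M-V/def2-TZVP.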